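The forecaster's first thought on seeing `C1CCCCN(C(/[CH:4]=[CH:7]/C=C\CCCCC)=O)C1.C1[CH:6]=[CH:8][CH:3]=[CH:2]1.c1(Nc2c(c(=O)c2Nc2ccccc2)=O)ccccc1>>C1CCCCCN1C(=O)[C@H:4]1[C@H:7](/C=C\CCCCC)[C@@H:2]2C[C@H:6]1[CH:8]=[CH:3]2.O=c1c(=O)c(Nc2ccccc2)c1Nc1ccccc1` was that the diphenylsquaramide would act only as a donor to the amide oxygen. As drawn, the step is a Diels-Alder reaction of an unsaturated carbonyl compound with a squaramide beside it. The forecaster was given the drawings, the bonds that change, the method and what was asked, and no number.

What can be read off the drawing? In the substrate, C7 and C4 are doubly bonded, and C4 bears the amide carbonyl group. In the cyclopentadiene, C2 and C6 are the outer carbons of the C2-C3-C8-C6 chain. C7-C2 and C4-C6 form. C7-C4, C2-C3 and C8-C6 drop to single bonds, and C3-C8 becomes double. The diphenylsquaramide is drawn the same on both sides.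

What has to be known next? First, the height of the barrier. The forecaster judged that the amide would be a poor electron acceptor because nitrogen donation would reduce the demand of the carbonyl group. It reasoned that the disubstituted alkene would also be less reactive than a simple acrylic system. The forecaster assumed that conjugation with the alkenyl group would be partly given up at the transition state. Against this, the forecaster argued that the two nitrogen-hydrogen groups of the squaramide would make the carbonyl more electron-withdrawing and lower the acceptor orbital. It concluded that the squaramide should offset much of the amide penalty.

Second, the two new bonds. The forecaster reasoned that polarization would make C7 the electrophilic terminus. It expected the largest orbital coefficient of the acceptor at that beta position. The forecaster thought that the alkenyl group on C7 might delocalize developing charge and moderate the effect a little. It concluded that C7-C2 should be the shorter of the two at the transition state, and that the transition state should stay clearly asynchronous.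

Now the numbers, and the height comes first. The neural network potential OrbMol v2 yielded both energies and geometries. The potential mimics ωB97M-V/def2-TZVPD. A small network trained on related steps at the potential's target DFT level corrected both geometries and energies. Gas-phase electronic energy is meant, counted from the minimum on the reactant side; at the reactant end the molecules lie together as one complex. For this step the calculation returns a barrier that comes to 21.1 kcal/mol. The blind guess of 17.0 kcal/mol for the barrier ended up 4.1 kcal/mol too low. Only one starting arrangement and conformer of the partners was followed.

And the energy balance of the whole step? The step carries an energy of reaction of -16.5 kcal/mol from one end of the path to the other, with the products still together as one complex.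

Which lengths belong to the finished bonds? The calculation places C7-C2 at 1.57 Å at the end of the path and C4-C6 at 1.57 Å at the path's product end.

How far have the bonds changed at the saddle point? The Wiberg bond orders were taken from GFN2-xTB. The two new bonds carry a C7-C2 bond order of 0.36 at the transition state and a C4-C6 bond order of 0.29. Inside the substrate, the reacting double bond shows a C7-C4 bond order of 1.40. The cyclopentadiene ring has a C2-C3 bond order of 1.44, beside a C3-C8 bond order of 1.40 and a C8-C6 bond order of 1.47.

That leaves the distances themselves. The computed structure shows a C7-C2 separation of 2.12 Å in the transition state. The forecast of 2.12 Å for C7-C2 was right to the printed digit.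

What of the second new bond? The same structure holds C4-C6 at 2.27 Å at the saddle point. The guess of 2.50 Å for C4-C6 proved 0.23 Å too long. Not drawn is a hydrogen bond at all three points, from a hydrogen on nitrogen of the diphenylsquaramide to a carbonyl oxygen (two bonds from C4). A hydrogen bond that is not drawn joins another hydrogen on nitrogen of the diphenylsquaramide to a carbonyl oxygen (two bonds from C4) at all three points. The carbonyl group on the alkene lies under the diene (endo), and the other approach is not told here.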